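Which bonds change in `C[B:4](C)[CH2:9][C:7](C1CC1)=[O:5]>>C[B:4](C)[O:5][C:7](C1CC1)=[CH2:9]`?

B4-O5 has to be made and B4-C9 has to be broken. As drawn, from left to right, this step is a 1,3-shift of boron from carbon to oxygen in an alpha-boryl ketone.

Start with the left-hand structure and take it atom by atom. Boron B4 carries three carbon neighbours: two methyl groups, which bear no labels, and the methylene carbon C9. C9 bears two hydrogens, and its remaining bond goes to C7. C7 is the carbonyl carbon: it holds a double bond to O5, a single bond to C9, and a single bond to a cyclopropyl group, a three-membered ring of carbons. O5 has C7 as its one neighbour. No atom carries a formal charge. Read along the chain, the four reacting atoms run B4, C9, C7, O5, with boron at one end and oxygen at the other.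

Now the changes. Four bonds take part. The new bond B4-O5 joins the two ends of that chain, and B4-C9 is lost. Between them, C9-C7 rises to a double bond and C7-O5 drops to a single bond. What is new in `[CH2:9]=[C:7]([O:5][B:4](C)C)C1CC1` is the link through oxygen: O5 now bears B4 and C7, and C9 is a methylene end, doubly bonded to C7. The bonds from boron to the two methyl groups and the bonds of the three-membered ring are the same on both sides of the arrow.

In this class one molecule passes through the saddle point; level, geometries and harmonic frequencies: B3LYP-D3(BJ)/def2-SVP, gas phase; both barriers count from the reactant at its lowest located minimum. The energy that vibrations keep at absolute zero, the zero-point energy, differs between starting point and saddle point: that difference is added. In electronic energy 11.1 kcal/mol, with zero-point energy 10.7 kcal/mol: this reaction's correction comes to -0.4 kcal/mol. 59 reactions of the class are counted: their median correction is -0.8 kcal/mol, and four of five run from -2.0 kcal/mol to -0.1 kcal/mol. For a further reaction of the class: its electronic barrier less 0.8 kcal/mol, margin 1.2 kcal/mol: enough in at least four of five counted reactions. What the median correction gives here, 10.3 kcal/mol, misses the computed 10.7 kcal/mol by 0.4 kcal/mol: inside the margin.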